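A: The bonds to name are those of `COC(=O)[C:5]1=[C:1](c2ccc(C#N)cc2)[C@H:2]2O[C@@H:9]1[CH:7]=[CH:3]2>>COC(=O)[C:5]#[C:1]c1ccc(C#N)cc1.o1[cH:2][cH:3][cH:7][cH:9]1`. C2-C1 breaks and C9-C5 breaks, and no atom pair has to make a bond that it lacks in the reactant.

B: And the bonds that stay in place?

A: C2-C3 rises to a double bond, C7-C9 rises to a double bond, and C3-C7 drops to a single bond. C5-C1 is drawn double in the reactant and triple in the product. The ester group stands on C5 and the cyanophenyl ring on C1. The oxygen stays on C2 and C9, and those two atoms close the five-membered ring with C3 and C7.

A: The step drawn here, read from left to right, is a retro-Diels-Alder loss of an alkyne from a 7-oxanorbornadiene to a furan.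

B: Where do the structures come from?

A: The saddle point and the minima on both sides were optimised at B3LYP-D3(BJ)/def2-SVP, and every other level is a single point on those structures.

B: Then two things are open. How high is the barrier at each level, and how far does each level stand from the level of the structures?

A: Energies are given in electronic energy at B3LYP-D3(BJ)/def2-SVP in the gas phase, unless something else is named, and a barrier is counted from the reactant at its lowest located minimum. For this saddle point the calculation arrives at a barrier in electronic energy above the reactant at its lowest located minimum at B3LYP-D3(BJ)/def2-SVP in the gas phase that comes to 35.0 kcal/mol.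

B: Go through the others, one functional after another. What does the step need with the same functional in the other basis set?

A: The step needs a barrier in electronic energy above the reactant at its lowest located minimum at B3LYP-D3(BJ)/def2-TZVP//B3LYP-D3(BJ)/def2-SVP in the gas phase that comes to 32.3 kcal/mol.

B: And the next functional, in the basis set of the optimisation?

A: Here we have a barrier in electronic energy above the reactant at its lowest located minimum at PBE0-D3(BJ)/def2-SVP//B3LYP-D3(BJ)/def2-SVP in the gas phase that comes to 40.3 kcal/mol.

B: Now the three remaining levels.

A: The single point with the Minnesota functional brings a barrier in electronic energy above the reactant at its lowest located minimum at M06-2X/def2-TZVP//B3LYP-D3(BJ)/def2-SVP in the gas phase that comes to 37.1 kcal/mol. The next one yields a barrier in electronic energy above the reactant at its lowest located minimum at ωB97X-D/def2-TZVP//B3LYP-D3(BJ)/def2-SVP in the gas phase that comes to 40.4 kcal/mol. The last one gives the step a barrier in electronic energy above the reactant at its lowest located minimum at ωB97M-V/def2-TZVP//B3LYP-D3(BJ)/def2-SVP in the gas phase that comes to 41.8 kcal/mol.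

B: What about the two sides of the reaction, taken as separate molecules?

A: The calculation starts from a 19.1 kcal/mol reaction energy in electronic energy between the separate, relaxed molecules of the two sides at B3LYP-D3(BJ)/def2-SVP in the gas phase. The single points bring a 13.0 kcal/mol reaction energy in electronic energy between the separate, relaxed molecules of the two sides at B3LYP-D3(BJ)/def2-TZVP//B3LYP-D3(BJ)/def2-SVP in the gas phase and a 27.8 kcal/mol reaction energy in electronic energy between the separate, relaxed molecules of the two sides at PBE0-D3(BJ)/def2-SVP//B3LYP-D3(BJ)/def2-SVP in the gas phase. Then come a 15.1 kcal/mol reaction energy in electronic energy between the separate, relaxed molecules of the two sides at M06-2X/def2-TZVP//B3LYP-D3(BJ)/def2-SVP in the gas phase and a 17.6 kcal/mol reaction energy in electronic energy between the separate, relaxed molecules of the two sides at ωB97X-D/def2-TZVP//B3LYP-D3(BJ)/def2-SVP in the gas phase. The last entry is a 20.1 kcal/mol reaction energy in electronic energy between the separate, relaxed molecules of the two sides at ωB97M-V/def2-TZVP//B3LYP-D3(BJ)/def2-SVP in the gas phase.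

B: Now the second question, in the same order of levels. What is the shift for B3LYP-D3(BJ)/def2-TZVP?

A: In electronic energy in the gas phase, the change from B3LYP-D3(BJ)/def2-SVP to B3LYP-D3(BJ)/def2-TZVP//B3LYP-D3(BJ)/def2-SVP lowers the barrier, counted from the reactant at its lowest located minimum, by 2.7 kcal/mol.

B: And for PBE0-D3(BJ)/def2-SVP?

A: In electronic energy in the gas phase, the change from B3LYP-D3(BJ)/def2-SVP to PBE0-D3(BJ)/def2-SVP//B3LYP-D3(BJ)/def2-SVP raises the barrier, counted from the reactant at its lowest located minimum, by 5.4 kcal/mol.

B: For M06-2X/def2-TZVP?

A: In electronic energy in the gas phase, the change from B3LYP-D3(BJ)/def2-SVP to M06-2X/def2-TZVP//B3LYP-D3(BJ)/def2-SVP raises the barrier, counted from the reactant at its lowest located minimum, by 2.2 kcal/mol.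

B: For ωB97X-D/def2-TZVP?

A: In electronic energy in the gas phase, the change from B3LYP-D3(BJ)/def2-SVP to ωB97X-D/def2-TZVP//B3LYP-D3(BJ)/def2-SVP raises the barrier, counted from the reactant at its lowest located minimum, by 5.4 kcal/mol.

B: And for ωB97M-V/def2-TZVP?

A: In electronic energy in the gas phase, the change from B3LYP-D3(BJ)/def2-SVP to ωB97M-V/def2-TZVP//B3LYP-D3(BJ)/def2-SVP raises the barrier, counted from the reactant at its lowest located minimum, by 6.8 kcal/mol.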